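On the dipole `CC(C)(C)[N+:3](=[CH2:5])[O-:6]`, a tert-butyl group sits on N3, C5 is a bare methylene end and O6 is the oxygen end. On the alkene `CC(=O)O[CH:2]=[CH2:9]`, an acetoxy group sits on C2, and C9 is the bare methylene end. Each molecule has two reacting ends, so they can meet in two ways.

In one way, C5 joins C2 and O6 joins C9. The substituted carbon then bonds to the dipole's carbon, and these are the substituted carbon at carbon paths: `CC(C)(C)[N+:3](=[CH2:5])[O-:6].CC(=O)O[CH:2]=[CH2:9]>>CC(=O)O[C@H:2]1[CH2:5][N:3](C(C)(C)C)[O:6][CH2:9]1`. In the other way, C5 joins C9 and O6 joins C2. The substituted carbon then bonds to the dipole's oxygen, and these are the substituted carbon at oxygen paths: `CC(C)(C)[N+:3](=[CH2:5])[O-:6].CC(=O)O[CH:2]=[CH2:9]>>CC(=O)O[C@H:2]1[O:6][N:3](C(C)(C)C)[CH2:5][CH2:9]1`. Either way, two bonds form and close a ring of five atoms with N3 and O6 as neighbours. C5-N3 drops to a single bond, and so does the alkene bond between C2 and C9. Each way comes as an exo path and an endo path: four paths from the same two molecules.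

The forecaster reasoned that the acetoxy group would push electron density toward C9. It thought that C5 would be the electrophilic end of the dipole. The forecaster expected that the best match would join C5 to C9 and O6 to C2, and mistakenly thought that this would keep the substituted carbon farther away from the tert-butyl group, though C2 bonds to a neighbour of N3 either way. The forecaster expected that both paths at oxygen would come in below both paths at carbon. The forecaster expected that exo would beat endo within each pair, since endo should bring the acetoxy group near the tert-butyl group. Such a small dipole should be unable to repay that price.

The setting, unless another is named: electronic energy, ωB97M-V/def2-TZVP//B3LYP-D3(BJ)/def2-SVP, the gas phase, with a barrier measured from the separated molecules. The order of the four barriers: the blind forecast that the barriers would rise in the order the exo substituted carbon at oxygen path, the endo substituted carbon at oxygen path, the exo substituted carbon at carbon path and the endo substituted carbon at carbon path holds as far as the calculation tells them apart: in rising order of the barrier in electronic energy above the separated molecules at ωB97M-V/def2-TZVP//B3LYP-D3(BJ)/def2-SVP in the gas phase: the exo substituted carbon at oxygen path, 10.3 kcal/mol; the endo substituted carbon at carbon path, 13.3 kcal/mol, and the endo substituted carbon at oxygen path, 13.4 kcal/mol, and the exo substituted carbon at carbon path, 14.1 kcal/mol, about the same.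

The exo substituted carbon at oxygen path is favoured over the endo substituted carbon at carbon path, of the paths computed, and the barrier in electronic energy above the separated molecules at ωB97M-V/def2-TZVP//B3LYP-D3(BJ)/def2-SVP in the gas phase of the exo substituted carbon at oxygen path lies 3.0 kcal/mol below that of the endo substituted carbon at carbon path. Within the pair at oxygen, the barrier in electronic energy above the separated molecules at ωB97M-V/def2-TZVP//B3LYP-D3(BJ)/def2-SVP in the gas phase of the endo substituted carbon at oxygen path lies 3.1 kcal/mol above that of the exo substituted carbon at oxygen path. Comparing the two exo paths across the fork, the barrier in electronic energy above the separated molecules at ωB97M-V/def2-TZVP//B3LYP-D3(BJ)/def2-SVP in the gas phase of the exo substituted carbon at oxygen path lies 3.8 kcal/mol below that of the exo substituted carbon at carbon path. The series as a whole spans a range of 3.8 kcal/mol between the lowest and the highest value of the barrier in electronic energy above the separated molecules at ωB97M-V/def2-TZVP//B3LYP-D3(BJ)/def2-SVP in the gas phase in the series.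

Now the transition states, where the reacting atoms form a ring of five atoms on all four paths. Bond orders are Wiberg bond orders in the IAO basis, at B3LYP-D3(BJ)/def2-SVP. Turning to the new bonds, C5-C2 has covered 44% of the way to its product bond order at the transition state of the exo substituted carbon at carbon path, and O6-C9 has covered 41% of the way to its product bond order. At the transition state of the exo substituted carbon at carbon path, C5-C2 and O6-C9 are about equally far along, and the transition state of the exo substituted carbon at carbon path is central. For the endo partner, C5-C2 has covered 45% of the way to its product bond order at the transition state of the endo substituted carbon at carbon path, and O6-C9 has covered 40% of the way to its product bond order. The transition state of the endo substituted carbon at carbon path is central.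

On the other side of the fork, C5-C9 has covered 43% of the way to its product bond order at the transition state of the exo substituted carbon at oxygen path, and O6-C2 has covered 31% of the way to its product bond order. The transition state of the exo substituted carbon at oxygen path is early. Its endo partner gives a further pair of figures: C5-C9 has covered 42% of the way to its product bond order at the transition state of the endo substituted carbon at oxygen path, and O6-C2 has covered 33% of the way to its product bond order. The transition state of the endo substituted carbon at oxygen path is early.

How evenly do the two new bonds grow on each path? Side by side, in rising order of the synchronicity at the transition state: the exo substituted carbon at oxygen path, 0.84, and the endo substituted carbon at oxygen path, 0.88, about the same; the endo substituted carbon at carbon path, 0.94, and the exo substituted carbon at carbon path, 0.97, about the same.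

What about the products of the two ways? Here the calculation lists them like this: in rising order of the reaction energy in electronic energy between the separate, relaxed molecules of the two sides at ωB97M-V/def2-TZVP//B3LYP-D3(BJ)/def2-SVP in the gas phase: the endo substituted carbon at oxygen path, -40.0 kcal/mol, and the exo substituted carbon at oxygen path, -40.0 kcal/mol, about the same; the endo substituted carbon at carbon path, -34.7 kcal/mol, and the exo substituted carbon at carbon path, -34.7 kcal/mol, about the same.

The two paths at oxygen also come to a barrier on the exo substituted carbon at oxygen path of 5.2 kcal/mol in electronic energy above the separated molecules at B3LYP-D3(BJ)/def2-SVP in the gas phase and a barrier on the endo substituted carbon at oxygen path of 7.0 kcal/mol in electronic energy above the separated molecules at B3LYP-D3(BJ)/def2-SVP in the gas phase. The two paths at carbon also come to a barrier on the exo substituted carbon at carbon path of 9.2 kcal/mol in electronic energy above the separated molecules at B3LYP-D3(BJ)/def2-SVP in the gas phase and a barrier on the endo substituted carbon at carbon path of 7.7 kcal/mol in electronic energy above the separated molecules at B3LYP-D3(BJ)/def2-SVP in the gas phase.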